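Bonds to make and break in `c1cc([C:1]2=[CH:6][C@@H:8]3CC[C@H:7]2[C:5]3=[O:2])ccn1>>[O+:2]#[C-:5].c1cc([C:1]2=[CH:7]CC[CH:8]=[CH:6]2)ccn1`: C8-C5 and C7-C5 break, and no pair of atoms gains a bond it lacked.

As drawn, from left to right, this step is a cheletropic loss of carbon monoxide from a cyclic ketone to a diene.

The left side is one molecule, a bicyclic ketone. Its frame is a six-membered carbon ring, bridged across by a single carbonyl carbon. C5 is that carbonyl carbon, double-bonded to O2 and singly bonded to the two bridgeheads, C7 and C8. Each bridgehead carries one hydrogen and one methylene, and the two methylenes are bonded to each other. C7 is also bonded to C1, and C8 to C6. C6-C1 is the double bond of the frame: C6 carries one hydrogen, and C1 carries a pyridine ring, attached through the carbon opposite its nitrogen.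

The right side has two molecules. One is carbon monoxide: C5-O2 rises to a triple bond, with a formal plus charge on O2 and a formal minus charge on C5. The other is the diene, a six-membered carbon ring with two double bonds. C8-C6 rises to a double bond, and C1-C7 rises to a double bond. C6-C1 drops to a single bond, linking the two. C7 and C8, the former partners of C5, are the ends of the diene, and C1 is one of its inner carbons.

Reaction energies are differences between the separate, relaxed molecules of the two sides; the geometries come from B3LYP-D3(BJ)/def2-SVP and stay the same at both levels; electronic energies in the gas phase are used throughout.

This step's reaction energy reads 7.3 kcal/mol at B3LYP/def2-SVP and 11.5 kcal/mol at B3LYP-D3(BJ)/def2-SVP, a shift of +4.2 kcal/mol.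

Over 454 counted steps of this class, the median shift is +3.7 kcal/mol and eight of ten fall between +2.7 kcal/mol and +4.2 kcal/mol; among those counted, this step lies at the upper end of that span.

For a further step of this class, add 3.7 kcal/mol to the value at B3LYP/def2-SVP, and the result estimates its reaction energy at B3LYP-D3(BJ)/def2-SVP; the margin is 1.0 kcal/mol, that span's farthest reach from its median; what the margin covers is the shift's spread among the counted steps, not the error of either level.

This step by the rule: 7.3 kcal/mol plus 3.7 kcal/mol comes to 11.0 kcal/mol; the calculation at B3LYP-D3(BJ)/def2-SVP has 11.5 kcal/mol, 0.5 kcal/mol away, inside the margin.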